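`N#C[C:1]([CH:9]=[CH2:5])=[CH2:7].CC(=O)/[CH:8]=[CH:6]/Cl`

Swap the group on C1 of the diene and keep everything else: how high is the climb to the new six-membered ring, and which other quantity moves along with it?

This is one job done six times. The diene is a chain of four carbons, C5, C9, C1 and C7, with a double bond between C5 and C9 and another between C1 and C7, and the group that varies sits on C1. The other partner stays the same throughout: `CC(=O)/[CH:8]=[CH:6]/Cl`, a double bond between C8 and C6 with an acetyl group on C8 and a chlorine on C6. Written with labels for the cyano member, the reaction is `N#C[C:1]([CH:9]=[CH2:5])=[CH2:7].CC(=O)/[CH:8]=[CH:6]/Cl>>CC(=O)[C@@H:8]1[CH2:5][CH:9]=[C:1](C#N)[CH2:7][C@H:6]1Cl`.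

Two bonds form, C5-C8 and C7-C6, and they close the ring. Inside it, C9-C1 rises to a double bond. C5-C9 drops to a single bond, C1-C7 drops to a single bond and C8-C6 drops to a single bond. Nothing is cut outright: every carbon of the chain stays joined to its neighbours, and the chlorine on C6 and the acetyl group on C8 stay on the ring. At the transition state the reacting atoms form a ring of six atoms in every member.

What changes from member to member is one group, and it stands right on the reacting chain. C1 takes up no new bond itself, but it is bonded to C7, which does, and to C9, whose other neighbour C5 does too. The six dienes are the cyano member `[CH2:5]=[CH:9][C:1](=[CH2:7])C#N`, the trifluoromethyl member `[CH2:5]=[CH:9][C:1](=[CH2:7])C(F)(F)F`, the chloro member `[CH2:5]=[CH:9][C:1](=[CH2:7])Cl`, the methyl member `[CH2:5]=[CH:9][C:1](=[CH2:7])C`, the fluoro member `[CH2:5]=[CH:9][C:1](=[CH2:7])F` and the bromo member `[CH2:5]=[CH:9][C:1](=[CH2:7])Br`. As drawn they fall into two sets. The cyano, trifluoromethyl and methyl members join C1 to a carbon; that carbon carries a triple bond to nitrogen in the cyano member, three fluorines in the trifluoromethyl member and three hydrogens in the methyl member. The chloro, fluoro and bromo members join C1 directly to a halogen atom. In all six the same carbons take up the same two new bonds.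

The plain question comes next: how high is the barrier for each member? Numbers now, under one convention: unless something else is named, an energy here is an electronic energy at ωB97M-V/def2-TZVP on geometries from B3LYP-D3(BJ)/def2-SVP in the gas phase, and a barrier is counted from the separated molecules.

Take the cyano and trifluoromethyl members, both joined to C1 through a carbon: the barrier in electronic energy above the separated molecules at ωB97M-V/def2-TZVP//B3LYP-D3(BJ)/def2-SVP in the gas phase for the cyano member, 17.5 kcal/mol, is higher than that for the trifluoromethyl member, 16.1 kcal/mol. In the next pair one group comes from each set, the chloro member against the methyl member: the barrier in electronic energy above the separated molecules at ωB97M-V/def2-TZVP//B3LYP-D3(BJ)/def2-SVP in the gas phase for the chloro member, 18.0 kcal/mol, is higher than that for the methyl member, 16.8 kcal/mol. The third pair holds two halogens: the barrier in electronic energy above the separated molecules at ωB97M-V/def2-TZVP//B3LYP-D3(BJ)/def2-SVP in the gas phase for the fluoro member, 18.7 kcal/mol, and that for the bromo member, 17.9 kcal/mol, are about the same. The spread comes out as a range of 2.6 kcal/mol between the lowest and the highest value of the barrier in electronic energy above the separated molecules at ωB97M-V/def2-TZVP//B3LYP-D3(BJ)/def2-SVP in the gas phase in the series.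

A barrier is a single number, and a chemist wants to look inside the transition state as well. For that, a second convention: charges are IAO charges and bond orders are Wiberg bond orders in the IAO basis, at B3LYP-D3(BJ)/def2-SVP. Where on the path does the transition state stand, and which of the two new bonds has come further? The transition state is early in all six members. One member from each set gives the detail. C5-C8 has covered 24% of the way to its product bond order at the transition state of the cyano member, and C7-C6 has covered 43% of the way to its product bond order. C5-C8 has covered 25% of the way to its product bond order at the transition state of the fluoro member, and C7-C6 has covered 44% of the way to its product bond order. At the transition state of the methyl member, C5-C8 is less advanced than C7-C6, and at the transition state of the bromo member, C7-C6 is further along than C5-C8.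

Now the charges, with the members as the contrast. C7 is the diene carbon bonded to C1, and C5 is the outer carbon on the other side of C9. At the carbon next to the varied group, the calculation finds a charge of -0.23 e on C7 at the transition state of the cyano member, a charge of -0.26 e on C7 at the transition state of the methyl member and a charge of -0.30 e on C7 at the transition state of the fluoro member. Beyond C9 the chain carries a charge of -0.25 e on C5 at the transition state of the cyano member and a charge of -0.25 e on C5 at the transition state of the fluoro member.

One quantity is left, and it concerns the finished ring. What reaction energy does each member have? The pair from the first comparison comes to a reaction energy of -49.2 kcal/mol in electronic energy between the separate, relaxed molecules of the two sides at ωB97M-V/def2-TZVP//B3LYP-D3(BJ)/def2-SVP in the gas phase for the cyano member and a reaction energy of -51.1 kcal/mol in electronic energy between the separate, relaxed molecules of the two sides at ωB97M-V/def2-TZVP//B3LYP-D3(BJ)/def2-SVP in the gas phase for the trifluoromethyl member. The second pair stands at a reaction energy of -49.0 kcal/mol in electronic energy between the separate, relaxed molecules of the two sides at ωB97M-V/def2-TZVP//B3LYP-D3(BJ)/def2-SVP in the gas phase for the chloro member and a reaction energy of -48.9 kcal/mol in electronic energy between the separate, relaxed molecules of the two sides at ωB97M-V/def2-TZVP//B3LYP-D3(BJ)/def2-SVP in the gas phase for the methyl member. The third pair ends at a reaction energy of -48.0 kcal/mol in electronic energy between the separate, relaxed molecules of the two sides at ωB97M-V/def2-TZVP//B3LYP-D3(BJ)/def2-SVP in the gas phase for the fluoro member and a reaction energy of -49.2 kcal/mol in electronic energy between the separate, relaxed molecules of the two sides at ωB97M-V/def2-TZVP//B3LYP-D3(BJ)/def2-SVP in the gas phase for the bromo member.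

Does the reaction energy go along with the barrier here?

Among the six members, in every pair that differs in both, the lower barrier in electronic energy above the separated molecules at ωB97M-V/def2-TZVP//B3LYP-D3(BJ)/def2-SVP in the gas phase goes with the lower reaction energy between the separate, relaxed molecules of the two sides; in three further pairs the barrier differs though the reaction energy does not.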